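Let me start from the drawing: `C[CH2:4][CH:7](C)[NH:8][O:3][CH:6]=O>>C/[CH:7]=[NH+:8]/[O-:3].C[CH2:4][CH:6]=O`. On the left, C7 carries a methyl group, N8 and an ethyl group, attached through its methylene end C4. N8 carries one hydrogen and O3. O3 carries the formyl group, whose carbon is C6. On the right stand two molecules. One has C7 doubly bonded to N8, with a positive formal charge on N8 and a negative one on O3. The other has C6 joined to C4, and C6 keeps its own oxygen.

Now I list the changes. C4-C6 forms. C7-C4 breaks. C6-O3 breaks. C7-N8 rises to a double bond. The ethyl group has moved from C7 to C6, and the formyl carbon has left O3. I commit to that reading: one bond forms and two break in the same step. At the saddle point the reacting atoms form a ring of five atoms.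

The saddle point and the minima on both sides were optimised at B3LYP-D3(BJ)/def2-SVP. Two questions are open. How high is the barrier at this level? How far does that number differ at the other levels?

What follows is electronic energy at B3LYP-D3(BJ)/def2-SVP in the gas phase wherever nothing else is named, with each barrier counted from the minimum at the reactant end of the path. The calculation gives a barrier of 81.0 kcal/mol in electronic energy above the minimum at the reactant end of the path at B3LYP-D3(BJ)/def2-SVP in the gas phase. For the balance of the step I note a reaction energy in electronic energy between the minima at the two ends of the path at B3LYP-D3(BJ)/def2-SVP in the gas phase that comes to 21.8 kcal/mol.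

Next I keep the basis set and turn to B3LYP/def2-SVP, a single point on the same structures. Here the step has a barrier of 83.2 kcal/mol in electronic energy above the minimum at the reactant end of the path at B3LYP/def2-SVP//B3LYP-D3(BJ)/def2-SVP in the gas phase. Its balance is a reaction energy in electronic energy between the minima at the two ends of the path at B3LYP/def2-SVP//B3LYP-D3(BJ)/def2-SVP in the gas phase that comes to 21.1 kcal/mol. Going from B3LYP-D3(BJ)/def2-SVP to B3LYP/def2-SVP//B3LYP-D3(BJ)/def2-SVP, in electronic energy in the gas phase, raises the barrier, counted from the minimum at the reactant end of the path, by 2.1 kcal/mol.

Now I change functional and basis set at once and take ωB97M-V/def2-TZVP, again a single point on those structures. This time the step has a barrier of 87.0 kcal/mol in electronic energy above the minimum at the reactant end of the path at ωB97M-V/def2-TZVP//B3LYP-D3(BJ)/def2-SVP in the gas phase. Its balance is a reaction energy in electronic energy between the minima at the two ends of the path at ωB97M-V/def2-TZVP//B3LYP-D3(BJ)/def2-SVP in the gas phase that comes to 25.5 kcal/mol. Going from B3LYP-D3(BJ)/def2-SVP to ωB97M-V/def2-TZVP//B3LYP-D3(BJ)/def2-SVP, in electronic energy in the gas phase, raises the barrier, counted from the minimum at the reactant end of the path, by 6.0 kcal/mol.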